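The question is how each of the four paths open to the dipole `CC/[CH:1]=[N+:6](/C)[O-:2]` and the alkene `O=[N+]([O-])/[CH:3]=[CH:9]/C(F)(F)F` reaches its transition state, and what barrier each path has.

All four paths leave from these same two molecules; they differ in which atoms the new bonds join and in the name endo or exo. In the dipole, C1 carries the ethyl group and a hydrogen and is double-bonded to N6. N6 carries a methyl group and O2, with the positive formal charge on N6 and the negative one on O2. In the alkene, C3 carries the nitro group, C9 carries the trifluoromethyl group, and a double bond joins the two. Each end of the dipole, C1 and O2, has to bond to one alkene carbon, and there are two ways to pair them.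

One way joins C1 to the nitro-bearing carbon: `CC/[CH:1]=[N+:6](/C)[O-:2].O=[N+]([O-])/[CH:3]=[CH:9]/C(F)(F)F>>CC[C@H:1]1[N:6](C)[O:2][C@@H:9](C(F)(F)F)[C@@H:3]1[N+](=O)[O-]`. Here C1-C3 forms and O2-C9 forms. The other way joins O2 to the nitro-bearing carbon: `CC/[CH:1]=[N+:6](/C)[O-:2].O=[N+]([O-])/[CH:3]=[CH:9]/C(F)(F)F>>CC[C@@H:1]1[N:6](C)[O:2][C@@H:3]([N+](=O)[O-])[C@@H:9]1C(F)(F)F`. Here C1-C9 forms and O2-C3 forms. In both, C1-N6 drops to a single bond, C3-C9 drops to a single bond, and a five-membered ring closes through C1, N6, O2, C3 and C9.

Each way of pairing the atoms comes in two forms, endo and exo, with the same bonds and with products that differ in configuration. The four paths are then named: the endo nitro-bearing carbon at carbon path leads to `CC[C@@H]1[C@@H]([N+](=O)[O-])[C@H](C(F)(F)F)ON1C`, the exo nitro-bearing carbon at carbon path to `CC[C@@H]1[C@H]([N+](=O)[O-])[C@@H](C(F)(F)F)ON1C`, the endo nitro-bearing carbon at oxygen path to `CC[C@H]1[C@@H](C(F)(F)F)[C@H]([N+](=O)[O-])ON1C`, and the exo nitro-bearing carbon at oxygen path to `CC[C@H]1[C@H](C(F)(F)F)[C@@H]([N+](=O)[O-])ON1C`.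

Two questions are open. What do the new bonds look like at each transition state? How high is each barrier?

Take the transition states in turn. As for how far the bonds have come, by bond order is meant the Wiberg bond order in the IAO basis, at B3LYP-D3(BJ)/def2-SVP. Start with the pairing at carbon, where the saddle point shows lengths of 2.22 Å for C1-C3 and 1.92 Å for O2-C9 at the transition state of the endo nitro-bearing carbon at carbon path. As for progress, the two forming bonds have made 40% of their change in bond order on average, and the same structure has a synchronicity of 0.87 at the transition state of the endo nitro-bearing carbon at carbon path. Its exo partner shows lengths of 2.31 Å for C1-C3 and 1.89 Å for O2-C9 at the transition state of the exo nitro-bearing carbon at carbon path. Here the two forming bonds have made 40% of their change in bond order on average, and the structure has a synchronicity of 0.81 at the transition state of the exo nitro-bearing carbon at carbon path.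

The pairing at oxygen puts other atoms into the new bonds, C1-C9 and O2-C3. Its endo member shows lengths of 2.14 Å for C1-C9 and 2.08 Å for O2-C3 at the transition state of the endo nitro-bearing carbon at oxygen path. Here the two forming bonds have made 38% of their change in bond order on average, and the structure has a synchronicity of 0.84 at the transition state of the endo nitro-bearing carbon at oxygen path. Its exo member shows lengths of 2.11 Å for C1-C9 and 2.09 Å for O2-C3 at the transition state of the exo nitro-bearing carbon at oxygen path. Here the two forming bonds have made 38% of their change in bond order on average, and the structure has a synchronicity of 0.85 at the transition state of the exo nitro-bearing carbon at oxygen path. As for the position on the path, the transition state is early in all four paths.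

Now the heights of the paths, and with them a convention: unless the sentence names something else, read every energy as electronic energy at ωB97M-V/def2-TZVP on geometries from B3LYP-D3(BJ)/def2-SVP in the gas phase and every barrier as measured from the separated molecules. How high is each barrier? In rising order of the barrier in electronic energy above the separated molecules at ωB97M-V/def2-TZVP//B3LYP-D3(BJ)/def2-SVP in the gas phase: the endo nitro-bearing carbon at carbon path, 1.7 kcal/mol; the exo nitro-bearing carbon at carbon path, 4.0 kcal/mol, and the exo nitro-bearing carbon at oxygen path, 4.0 kcal/mol, about the same; the endo nitro-bearing carbon at oxygen path, 6.4 kcal/mol.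

The endo and exo members of one pairing make the same bonds, and they can be set directly beside each other. In the pair that makes C1-C3 and O2-C9, the barrier in electronic energy above the separated molecules at ωB97M-V/def2-TZVP//B3LYP-D3(BJ)/def2-SVP in the gas phase of the exo nitro-bearing carbon at carbon path lies 2.3 kcal/mol above that of the endo nitro-bearing carbon at carbon path. The endo nitro-bearing carbon at carbon path is favoured over the exo nitro-bearing carbon at carbon path, of the paths computed. Turning to the pair that makes C1-C9 and O2-C3, the barrier in electronic energy above the separated molecules at ωB97M-V/def2-TZVP//B3LYP-D3(BJ)/def2-SVP in the gas phase of the endo nitro-bearing carbon at oxygen path lies 4.7 kcal/mol above that of the endo nitro-bearing carbon at carbon path. Its exo member has a gap of its own: the barrier in electronic energy above the separated molecules at ωB97M-V/def2-TZVP//B3LYP-D3(BJ)/def2-SVP in the gas phase of the exo nitro-bearing carbon at oxygen path lies 2.3 kcal/mol above that of the endo nitro-bearing carbon at carbon path. Over all four paths the calculation shows a range of 4.7 kcal/mol between the lowest and the highest value of the barrier in electronic energy above the separated molecules at ωB97M-V/def2-TZVP//B3LYP-D3(BJ)/def2-SVP in the gas phase in the series.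

Now the reaction energies, for the four products of the same two molecules. In rising order of the reaction energy in electronic energy between the separate, relaxed molecules of the two sides at ωB97M-V/def2-TZVP//B3LYP-D3(BJ)/def2-SVP in the gas phase: the exo nitro-bearing carbon at oxygen path, -41.7 kcal/mol; the endo nitro-bearing carbon at oxygen path, -38.5 kcal/mol; the endo nitro-bearing carbon at carbon path, -37.3 kcal/mol; the exo nitro-bearing carbon at carbon path, -36.2 kcal/mol. Does the reaction energy go along with the barrier here?

Among the four paths, in three of the five pairs that differ in both, the lower barrier in electronic energy above the separated molecules at ωB97M-V/def2-TZVP//B3LYP-D3(BJ)/def2-SVP in the gas phase goes with the higher reaction energy between the separate, relaxed molecules of the two sides, in the other two with the lower: the two do not go one way together.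

One further comparison remains for these four paths. For the same structures the calculation also has a -4.2 kcal/mol barrier in electronic energy above the separated molecules at B3LYP-D3(BJ)/def2-SVP in the gas phase on the endo nitro-bearing carbon at carbon path and a -2.0 kcal/mol barrier in electronic energy above the separated molecules at B3LYP-D3(BJ)/def2-SVP in the gas phase on the exo nitro-bearing carbon at carbon path. Beside these stand a -1.1 kcal/mol barrier in electronic energy above the separated molecules at B3LYP-D3(BJ)/def2-SVP in the gas phase on the endo nitro-bearing carbon at oxygen path and a -3.3 kcal/mol barrier in electronic energy above the separated molecules at B3LYP-D3(BJ)/def2-SVP in the gas phase on the exo nitro-bearing carbon at oxygen path.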